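The forecaster saw only the drawn structures, the list of bonds that change, the level and the medium; no computed energy, length or bond order was available to it. The reactant is `C=CCOc1cccc(C)c1`, an allyl ether of a methyl-substituted benzene ring, and the product is `C=CC[C@@H]1C(=O)C=CC=C1C`, a cyclohexadienone that carries the allyl group on a ring carbon with four single bonds. In the labelled reaction `C[c:4]1[cH:12][cH:5][cH:7][c:1]([O:8][CH2:10][CH:6]=[CH2:2])[cH:3]1>>C[C:4]1=[CH:12][CH:5]=[CH:7][C:1](=[O:8])[C@H:3]1[CH2:2][CH:6]=[CH2:10]` the ether oxygen O8 sits on ring carbon C1, the neighbouring ring carbon C3 lies between C1 and the methyl-bearing C4, and the allyl chain runs from C10 through C6 to the terminal C2. Two bonds define the step: C3-C2 forms and O8-C10 breaks. The six atoms C1, O8, C10, C6, C2 and C3 make up the ring of reacting atoms, and the transition state has the chair shape.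

The forecaster reasoned that both bond changes would happen in a single cyclic event. It reasoned that the ring would have to give up its cyclic delocalisation in this step, so that the barrier should lie above that of a purely aliphatic analogue. The methyl group on C4 was thought to push some electron density toward C3 and also to get in the way of the incoming allyl end. The forecaster assumed that these two effects would roughly cancel. On geometry, the forecaster pictured a stretched carbon-oxygen bond beside a carbon-carbon contact that would still be long. It reasoned that breaking should run somewhat ahead of making, since C3 would be reluctant to pyramidalise. The forecaster judged that both bonds would stand roughly midway between their end values, so that the transition state should be central.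

The geometry comes first. The optimised saddle point shows lengths of 2.20 Å for C3-C2 and 2.10 Å for O8-C10 at the transition state, reached from O8-C10 at 1.42 Å at the reactant end of the path, and the path ends with C3-C2 at 1.57 Å at the product end of the path. The saddle point is characterised by a single imaginary frequency of 390i cm-1. For the electronic description, charges are IAO charges and bond orders are Wiberg bond orders in the IAO basis, at B3LYP-D3(BJ)/def2-SVP. The calculation gives a bond order of 0.37 for C3-C2 at the transition state and a bond order of 0.31 for O8-C10. As for the progress of the two, C3-C2 stands at 40% of its change in bond order, and O8-C10 stands at 68% of its change in bond order. On the course of the path, along the path the bonds change in one stage, and along the path O8-C10 changes before C3-C2. The oxygen carries a charge of -0.33 e on O8 at the reactant end of the path and a charge of -0.45 e on O8 at the transition state.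

For the energies, the level is ωB97M-V/def2-TZVP//B3LYP-D3(BJ)/def2-SVP in the gas phase and the energies are given in electronic energy, unless something else is named; a barrier is counted from the minimum at the reactant end of the path. The calculation gives a barrier of 38.7 kcal/mol in electronic energy above the minimum at the reactant end of the path at ωB97M-V/def2-TZVP//B3LYP-D3(BJ)/def2-SVP in the gas phase. The dienone lies at a reaction energy of 8.9 kcal/mol in electronic energy between the minima at the two ends of the path at ωB97M-V/def2-TZVP//B3LYP-D3(BJ)/def2-SVP in the gas phase.

The verdicts follow item by item. On the energy, the blind forecast of 32.0 kcal/mol for the barrier in electronic energy above the minimum at the reactant end of the path at ωB97M-V/def2-TZVP//B3LYP-D3(BJ)/def2-SVP in the gas phase came out 6.7 kcal/mol too low. On the new carbon-carbon contact, the blind forecast of 2.25 Å for C3-C2 at the transition state came out 0.05 Å too long, which counts as a hit. On the ether bond, the forecast of 1.95 Å for O8-C10 came out 0.15 Å too short, which counts as a hit. On the place of the saddle point along the path, the blind forecast that the transition state would be central holds: this is a central transition state.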